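`C=C/[CH:6]=[CH:8]\[CH:1]=[CH:2]/[CH2:9]c1ccco1>>C=C[CH2:6]/[CH:8]=[CH:1]\[CH:2]=[CH:9]\c1ccco1`

`C=C/[CH:6]=[CH:8]\[CH:1]=[CH:2]/[CH2:9]C1CCC1>>C=C[CH2:6]/[CH:8]=[CH:1]\[CH:2]=[CH:9]\C1CCC1`

Each of the two reactions drawn here, read from left to right, is a [1,5]-sigmatropic hydrogen shift.

The single change between the two structures is the group on C9: a 2-furyl ring in the 2-furyl member, a cyclobutyl ring in the cyclobutyl member. The 2-furyl group is a five-membered ring of four carbons and one oxygen, attached through the ring carbon beside the oxygen; the cyclobutyl group is a saturated four-membered ring of carbons. Each reactant is an open chain of seven carbons with three conjugated double bonds. The chain holds a terminal vinyl group on C6, the double bonds C8-C6 and C2-C1 joined by the single bond C1-C8, and the methylene carbon C9 on C2. In both members the H9-C9 bond breaks and the H9-C6 bond forms, across the five carbons C9, C2, C1, C8 and C6. C9-C2 rises to a double bond, as does C1-C8; C2-C1 drops to a single bond, as does C8-C6. The changed group stands directly on a reacting atom, C9, and its own ring bonds stay as drawn. Each product has C6 as a methylene carbon carrying the vinyl group, and a diene running from C8 through C1 and C2 to C9, with the 2-furyl or cyclobutyl group on C9.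

All barriers here are electronic energies from one level, B3LYP-D3(BJ)/def2-SVP; the two barriers have the same kind of zero: the reactant at its lowest located minimum; no lower barrier is named where the two lie within 1.0 kcal/mol; each structure is the one optimised in the gas phase, with the solvent model added by a single-point calculation. The 2-furyl member's barrier stands at 35.2 kcal/mol and the cyclobutyl member's at 39.7 kcal/mol in the gas phase; the gap is 4.5 kcal/mol, and the lower barrier is the 2-furyl member's. For the 2-furyl member the barrier in a conductor-like polarizable continuum model of toluene is 35.6 kcal/mol, for the cyclobutyl member it is 40.2 kcal/mol: the 2-furyl member has the lower barrier, by 4.6 kcal/mol. Between the gas phase and the conductor-like model of toluene the two barriers move by +0.4 kcal/mol (the 2-furyl member) and +0.5 kcal/mol (the cyclobutyl member): the gap (the cyclobutyl member's barrier less the 2-furyl member's) goes from +4.5 kcal/mol to +4.6 kcal/mol and so moves by 0.1 kcal/mol. For the 243 pairs counted in this class, which 139 reactions make up, barriers move by 0.3 kcal/mol in the median, gaps by 0.1 kcal/mol, each taken without its sign; in eight of ten pairs the gap moves by 0.2 kcal/mol at most; 113 of the pairs have a gap that is called in the gas phase: in the conductor-like model of toluene the order is kept in 109 of these, turned round in none and too close to call in 4; the class's count takes in this pair too. As for a further pair of this class, carry the gap over from the gas phase to the conductor-like model of toluene unchanged and allow 0.2 kcal/mol, which covers eight cases of ten; a single barrier is another matter: its median move, 0.3 kcal/mol, is at least twice the gap's, 0.1 kcal/mol; these numbers leave aside how near the continuum model comes to the truth. This pair's own move of the gap, 0.1 kcal/mol, lies within the 0.2 kcal/mol that covers eight cases of ten; the 2-furyl member has the lower barrier in the gas phase and in the conductor-like model of toluene alike: the order holds.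

How often such an estimate holds was counted on some computed cases of the class; for further cases it may hold less often.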